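Let us start with what the drawing shows. One molecule is `N[C:3]#[N:4]`: C3 carries an amino group and is triply bonded to N4, which has nothing else on it. The other molecule is `C=[C:5]=[N:6][NH2:9]`: C5 sits in the middle of a cumulated chain, with a terminal methylene group on one side and N6 on the other, and N6 is attached to N9, which bears two hydrogens, H9 among them. The product we are heading for is `[H]/N=N/C(=C)/C(N)=N\[H]`.

Now we mark the changes. C3-C5 forms and joins the two molecules. N9-H9 breaks, and N4-H9 forms, so the hydrogen moves from one molecule to the nitrogen end of the other. Along the chain, C5-N6 drops to a single bond and N6-N9 rises to a double bond. C3-N4 goes from triple to double as drawn. If we trace the reacting atoms round, H9, N4, C3, C5, N6, N9 and back to H9, the saddle point has them in a ring of six atoms.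

What do we still want to ask? How high does this saddle point lie, and how does that height move when we put the same structures through other levels? For our bookkeeping, the level is B3LYP-D3(BJ)/def2-SVP in the gas phase and the energies are given in electronic energy, unless something else is named; a barrier is counted from the separated molecules. For the geometry's own level, we write down a barrier of 10.3 kcal/mol in electronic energy above the separated molecules at B3LYP-D3(BJ)/def2-SVP in the gas phase. Next on the board goes a barrier of 15.6 kcal/mol in electronic energy above the separated molecules at B3LYP/def2-SVP//B3LYP-D3(BJ)/def2-SVP in the gas phase. Below it we note a barrier of 21.5 kcal/mol in electronic energy above the separated molecules at M06-2X/def2-TZVP//B3LYP-D3(BJ)/def2-SVP in the gas phase. The fourth entry is a barrier of 20.8 kcal/mol in electronic energy above the separated molecules at ωB97M-V/def2-TZVP//B3LYP-D3(BJ)/def2-SVP in the gas phase.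

Now the shifts against the geometry's own level, in the same order. We find that going from B3LYP-D3(BJ)/def2-SVP to B3LYP/def2-SVP//B3LYP-D3(BJ)/def2-SVP, in electronic energy in the gas phase, raises the barrier, counted from the separated molecules, by 5.3 kcal/mol. For the next level, going from B3LYP-D3(BJ)/def2-SVP to M06-2X/def2-TZVP//B3LYP-D3(BJ)/def2-SVP, in electronic energy in the gas phase, raises the barrier, counted from the separated molecules, by 11.2 kcal/mol. And to finish the column, going from B3LYP-D3(BJ)/def2-SVP to ωB97M-V/def2-TZVP//B3LYP-D3(BJ)/def2-SVP, in electronic energy in the gas phase, raises the barrier, counted from the separated molecules, by 10.4 kcal/mol.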